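Read from left to right, `[CH:9]#[N+:4][NH-:5].O=[N+]([O-])c1ccc(C[C:1]#[CH:8])cc1>>O=[N+]([O-])c1ccc(C[c:1]2[nH:5][n:4][cH:9][cH:8]2)cc1` places hydrogens alone on the outer atoms of one partner and a methylene-linked para-nitrophenyl group on the other. C9 and N5 each bear one hydrogen, N4 between them carries the formal positive charge, and N5 carries the formal negative charge. C8 is the terminal alkyne carbon with its hydrogen, and C1 bears the methylene group. C9-C8 and N5-C1 are the two bonds that form. The drawn product has a five-membered ring, with C1 next to N5.

As drawn, from left to right, this step is a 1,3-dipolar cycloaddition of a nitrile imine to an alkyne.

From the structures one would expect a high-energy, strongly reactive partner in the nitrile imine. The forecaster reasoned that the nitrobenzyl group should exert a mild pull on the triple bond and leave the character of the step unchanged. The forecaster judged that the barrier should resemble those of like additions to terminal alkynes. The forecaster argued that trading pi bonds for two new bonds and an aromatic ring should make the step exothermic.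

For the figures that follow, unless the sentence names something else, read every energy as electronic energy at ωB97M-V/def2-TZVP on geometries from B3LYP-D3(BJ)/def2-SVP in the gas phase and every barrier as measured from the separated molecules. The calculation finds a barrier that comes to 7.5 kcal/mol in electronic energy above the separated molecules at ωB97M-V/def2-TZVP//B3LYP-D3(BJ)/def2-SVP in the gas phase. The blind forecast of 12.0 kcal/mol for the barrier in electronic energy above the separated molecules at ωB97M-V/def2-TZVP//B3LYP-D3(BJ)/def2-SVP in the gas phase proved 4.5 kcal/mol too high.

The kinds of energy can now be taken in turn. Zero-point energy brings a barrier that comes to 8.7 kcal/mol in electronic energy with zero-point energy above the separated molecules at ωB97M-V/def2-TZVP//B3LYP-D3(BJ)/def2-SVP in the gas phase. Enthalpy gives a barrier that comes to 8.1 kcal/mol in enthalpy above the separated molecules at ωB97M-V/def2-TZVP//B3LYP-D3(BJ)/def2-SVP in the gas phase. Free energy yields a barrier that comes to 20.2 kcal/mol in free energy (harmonic, 1 atm) above the separated molecules at ωB97M-V/def2-TZVP//B3LYP-D3(BJ)/def2-SVP in the gas phase. At the molar standard state the harmonic treatment gives a barrier that comes to 18.3 kcal/mol in free energy (harmonic, 1 M) above the separated molecules at ωB97M-V/def2-TZVP//B3LYP-D3(BJ)/def2-SVP in the gas phase.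

The treatment after Grimme gives each vibration an entropy between that of a harmonic oscillator and that of a free rotor, closer to the rotor the softer the vibration, while zero-point energy and enthalpy stay harmonic. Applied to this saddle point, it gives a barrier that comes to 20.8 kcal/mol in free energy (low modes after Grimme, 1 atm) above the separated molecules at ωB97M-V/def2-TZVP//B3LYP-D3(BJ)/def2-SVP in the gas phase. The molar standard state then brings a barrier that comes to 18.9 kcal/mol in free energy (low modes after Grimme, 1 M) above the separated molecules at ωB97M-V/def2-TZVP//B3LYP-D3(BJ)/def2-SVP in the gas phase.

The remaining question for the barrier is where its count begins. Counted from the complex of the two partners the barrier in electronic energy at B3LYP-D3(BJ)/def2-SVP in the gas phase is 6.4 kcal/mol higher than counted from the separated molecules. One caution: in a basis of this size each partner borrows the other's basis functions once the two are close, which lowers the complex and the transition state by a few kcal/mol against the separated molecules (basis-set superposition).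

The calculation reports a barrier that comes to 12.2 kcal/mol in electronic energy above the complex of the two partners at ωB97M-V/def2-TZVP//B3LYP-D3(BJ)/def2-SVP in the gas phase. Enthalpy offers a barrier that comes to 11.5 kcal/mol in enthalpy above the complex of the two partners at ωB97M-V/def2-TZVP//B3LYP-D3(BJ)/def2-SVP in the gas phase. Free energy shows a barrier that comes to 16.3 kcal/mol in free energy (harmonic, 1 atm) above the complex of the two partners at ωB97M-V/def2-TZVP//B3LYP-D3(BJ)/def2-SVP in the gas phase. The low-mode treatment shows a barrier that comes to 14.7 kcal/mol in free energy (low modes after Grimme, 1 atm) above the complex of the two partners at ωB97M-V/def2-TZVP//B3LYP-D3(BJ)/def2-SVP in the gas phase.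

The step leads to a -107.0 kcal/mol reaction energy in electronic energy between the minima at the two ends of the path at ωB97M-V/def2-TZVP//B3LYP-D3(BJ)/def2-SVP in the gas phase. The geometry level finds a -104.4 kcal/mol reaction energy in electronic energy between the minima at the two ends of the path at B3LYP-D3(BJ)/def2-SVP in the gas phase. The step also has a -111.7 kcal/mol reaction energy in electronic energy between the separate, relaxed molecules of the two sides at ωB97M-V/def2-TZVP//B3LYP-D3(BJ)/def2-SVP in the gas phase. The blind forecast of -72.0 kcal/mol for the reaction energy in electronic energy between the separate, relaxed molecules of the two sides at ωB97M-V/def2-TZVP//B3LYP-D3(BJ)/def2-SVP in the gas phase proved 39.7 kcal/mol too high.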